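Take `CC[CH:1]=[O:5].C=[C:7]([NH2:9])[CH2:6]C>>CC[CH:1]([OH:5])[CH2:6]C.C=[C:7]=[NH:9]` and ask which bonds have to be made and broken between C1, O5, C6, C7, N9 and H9. The steps of one class all share one pattern of changing bonds between the same elements; in this step a carbon-carbon bond forms, a hydrogen-oxygen bond forms, a carbon-carbon bond breaks, a hydrogen-nitrogen bond breaks, a carbon-nitrogen single bond becomes a double bond and a carbon-oxygen double bond becomes a single bond; the members are steps that start from two molecules, taken from a public data set and computed anew. Of a structure only the changing bonds, and which of them have an atom in common, decide on membership; 10 non-hydrogen atoms is the largest member's size.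

Now to your molecules. What are the two partners? `CC[CH:1]=[O:5]` is propanal: C1 is the aldehyde carbon, bearing one hydrogen and an ethyl group, and O5 is its oxygen. `C=[C:7]([NH2:9])[CH2:6]C` is an enamine: C7 carries a terminal methylene through its double bond, the amino nitrogen N9 and the methylene carbon C6, and C6 bears a methyl group. N9 holds two hydrogens, and H9 is one of them. What changes hands? C7-C6 breaks and C6-C1 forms, which passes the ethyl group made of C6 and its methyl from C7 to C1. N9-H9 breaks and H9-O5 forms, which passes H9 from nitrogen to oxygen. At the saddle point, the reacting atoms form a ring of six atoms. And what do you get? C1-O5 drops to a single bond. The alcohol `CC[CH:1]([OH:5])[CH2:6]C` has a hydroxyl group and two ethyl groups on C1. C7-N9 rises to a double bond. The ketenimine `C=[C:7]=[NH:9]` has C7 doubly bonded to both its neighbours, and N9 keeps one hydrogen.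

Electronic energies in the gas phase, barriers from the separated molecules; both levels on geometries from B3LYP-D3(BJ)/def2-SVP. From B3LYP-D3(BJ)/def2-SVP to ωB97M-V/def2-TZVP this step's barrier goes from 80.8 kcal/mol to 88.8 kcal/mol: by +8.0 kcal/mol. For that change the class's median is +10.1 kcal/mol over 98 steps computed alike; eight of ten lie between +8.2 kcal/mol and +12.1 kcal/mol; this step lies under the lower end of that span. The barrier at ωB97M-V/def2-TZVP of a next step computed alike is estimated by its barrier at B3LYP-D3(BJ)/def2-SVP with the class's median added, give or take 2.0 kcal/mol: it held in eight of ten or more of these steps. Taken as it is, this step's barrier at B3LYP-D3(BJ)/def2-SVP misses the one at ωB97M-V/def2-TZVP by 8.0 kcal/mol; with the median added it reads 90.9 kcal/mol and misses by 2.1 kcal/mol: outside the allowance. This step is itself among the 98 steps counted.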